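Take the step as you see it drawn: `CC(=O)OC[N+:9](=[CH2:7])[CH-:8][CH:5]=[C:1](C)[CH3:6]>>CC(=O)OC[N:9]([CH3:7])/[CH:8]=[CH:5]\[C:1](C)=[CH2:6]`. What sits on the reacting atoms? C6 is a methyl carbon on C1, and H6 is one of its three hydrogens. C1 carries a second methyl group and is doubly bonded to C5. C7 is a bare methylene end, doubly bonded to N9, the positively charged nitrogen. N9 also carries an acetoxymethyl group and C8, the carbon with the formal negative charge. C8 and C5 each bear one hydrogen.

As drawn, from left to right, this step is a [1,6] shift of hydrogen from a methyl group, cis to the dipole on the far carbon of the vinyl group, to the methylene end of a vinyl azomethine ylide, giving an N-methyl-1-aminodiene.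

Which bonds change, then? You can read it straight off the labels: the H6-C6 bond breaks and the H6-C7 bond forms. And the double bonds? N9-C7 drops to a single bond, and C1-C5 drops to a single bond. C5-C8 rises to a double bond, and C6-C1 rises to a double bond. What is new in the product? Both formal charges are gone, C7 is a methyl carbon on a neutral N9, C6 is a methylene end on C1, and N9 and C1 stand cis across C5-C8.

Geometries from B3LYP-D3(BJ)/def2-SVP; on them electronic energies in the gas phase, barriers from the reactant at its lowest located minimum. This step's barrier reads 5.6 kcal/mol at B3LYP/def2-SVP and 3.2 kcal/mol at B3LYP-D3(BJ)/def2-SVP, a move by -2.4 kcal/mol. The moves of 127 steps computed alike in its class have the median -1.5 kcal/mol; eight of ten are found in the span from -2.2 kcal/mol to -0.2 kcal/mol: this step lies under the lower end of that span. What carries over to a next step computed alike is the barrier at B3LYP/def2-SVP plus the class's median, with an allowance of 1.3 kcal/mol, as an estimate of the barrier at B3LYP-D3(BJ)/def2-SVP: eight of ten or more of the counted steps lay inside. With nothing added this step's barrier at B3LYP/def2-SVP lies 2.4 kcal/mol from the one at B3LYP-D3(BJ)/def2-SVP; the class's median brings it to 4.1 kcal/mol, which is 0.9 kcal/mol off: within the allowance; the allowance is the longer of the span's two sides from the median, so a step beyond the end nearer the median can still lie within the allowance. This step is itself among the 127 steps counted.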